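`[CH2:8]=[N+:9]=[N-:3].CN(c1ccccc1)[C:4]#[N:6]>>CN(c1ccccc1)[C:4]1=[N:6][N:3]=[N:9][CH2:8]1`

`[CH2:8]=[N+:9]=[N-:3].CCN(C)[C:4]#[N:6]>>CCN(C)[C:4]1=[N:6][N:3]=[N:9][CH2:8]1`

The two reactions shown share their class: either one, taken from left to right as drawn, is a 1,3-dipolar cycloaddition of a diazo compound to a cyano group.

The phenyl member and the ethyl member share their reacting atoms. On the left-hand side of each stand two separate molecules: the diazo compound, a chain of C8, N9 and N3 with a positive formal charge on N9 and a negative one on N3, and a molecule with the cyano group C4 and N6, its C4 bonded to an unlabelled amine nitrogen. On the right-hand side of each stands one molecule with a ring of five atoms: C4, N6, N3, N9 and C8. The right-hand side has two bonds that the left-hand side has not: C8-C4 forms between the methylene end and the cyano carbon, and N3-N6 forms between the end nitrogen of the chain and the cyano nitrogen. C8-N9 drops to a single bond. C4-N6, a triple bond on the left-hand side, is a double bond on the right-hand side. The formal charges on N9 and N3 are gone there. The one group that is changed stands on the amine nitrogen: a phenyl group in the phenyl member, an ethyl group in the ethyl member. On each side that nitrogen is bonded to C4, and the group is attached two bonds away from C4.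

The four numbers rest on the structures optimised at B3LYP-D3(BJ)/def2-SVP; gas phase and electronic energy are common to the four reaction energies; a difference of 1.0 kcal/mol or less is too close to call; above that, the lower reaction energy is the more negative or less positive one; both reaction energies are defined alike: the difference between the separate, relaxed molecules of the two sides, with the left-hand side subtracted.

For the reaction energy at M06-2X/def2-TZVP the calculation returns -19.8 kcal/mol for the phenyl member and -22.8 kcal/mol for the ethyl member, so that the ethyl member lies 3.0 kcal/mol lower.

Taken at ωB97M-V/def2-TZVP, the reaction energy is -24.5 kcal/mol in the phenyl member's case and -26.9 kcal/mol in the ethyl member's; the two differ by 2.4 kcal/mol, with the ethyl member the lower.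

Subtracting the phenyl member's reaction energy from the ethyl member's gives the energy of a formal exchange: the ethyl member's reaction forwards, the phenyl member's backwards.

As the level changes, the phenyl member's reaction energy shifts by -4.7 kcal/mol, the ethyl member's by -4.1 kcal/mol; with its sign, the difference is -3.0 kcal/mol before and -2.4 kcal/mol after the change, 0.6 kcal/mol apart.

For this class the count runs over 47 pairs, which draw on 39 reactions: signs aside, the median is 4.2 kcal/mol for a reaction energy's shift and 0.4 kcal/mol for a difference's change, and 0.7 kcal/mol bounds the change in eight pairs out of ten; 37 pairs can be ranked at M06-2X/def2-TZVP, and at ωB97M-V/def2-TZVP the ranking is unchanged in 33, reversed in none and lost, as too close, in 4; this pair is part of that count.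

If a further pair from the class is to be judged, take the difference at ωB97M-V/def2-TZVP to be its value at M06-2X/def2-TZVP: within 0.7 kcal/mol of that value eight times out of ten; in 33 of the 37 ranked pairs the lower member stays the same; single reaction energies are shifted at least twice as much, 4.2 kcal/mol against 0.4 kcal/mol in the median; the 0.7 kcal/mol reflects how the differences scatter, not how accurate either level is.

Held against that rule, this pair's difference changes by 0.6 kcal/mol, within the rule's 0.7 kcal/mol; and the ethyl member keeps the lower reaction energy from M06-2X/def2-TZVP to ωB97M-V/def2-TZVP.

How often such an estimate holds was counted on some computed cases of the class; for further cases it may hold less often.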